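Start with the groups around the reacting atoms in `CC(=O)O[C@H:7]1[S:8][CH:3]=[C:9]1C>>CC(=O)O/[CH:7]=[C:9](\C)[CH:3]=[S:8]`. What do you see on the left? A four-membered ring of three carbons and one sulfur. C7 carries an acetoxy group and one hydrogen. C9, its neighbour in the ring, carries a methyl group. C3 carries one hydrogen and is joined to C9 by the ring double bond. S8 carries no substituent and links C7 to C3. The step drawn here, read from left to right, is a four-electron ring opening of a 2H-thiete. Which bond breaks? S8-C7 breaks, and the ring opens. What is new on the right? An open chain with a thioaldehyde end: S8-C3 rises to a double bond, C9-C7 rises to a double bond, and C3-C9 drops to a single bond. S8 now bears C3 alone, and C7 bears its acetoxy group on a carbon of the new alkene. In this class one molecule passes through the saddle point; its barriers here are measured from the reactant at its lowest located minimum, at B3LYP-D3(BJ)/def2-SVP, on that level's own geometries and harmonic frequencies, the gas ideal at 1 atm, 298.15 K. To reach a free energy of activation the electronic barrier is corrected for zero-point energy, for thermal enthalpy and, through minus the temperature times its change, for entropy. The electronic barrier of this step, 15.5 kcal/mol, becomes 14.9 kcal/mol in free energy: the correction amounts to -0.6 kcal/mol. The median of the corrections over 106 counted steps of this class is -1.2 kcal/mol; between -1.9 kcal/mol and -0.5 kcal/mol lie four of five; the step told here lies inside that range. Taking 1.2 kcal/mol off the electronic barrier of each of these steps gave the one in free energy to within 0.7 kcal/mol in at least four cases in five: the margin to keep. Here: 15.5 kcal/mol less 1.2 kcal/mol leaves 14.3 kcal/mol, against 14.9 kcal/mol computed: 0.6 kcal/mol apart, inside the margin.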